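Take the structures first, and read them with me. In `CC[S@:4](=O)c1cccc(F)c1` S4 carries an ethyl group, a benzene ring with one fluorine on it, and one oxygen. Its partner is `C[C:9](=[O:7])[O:6][OH:1]`: O1 carries H1 and is joined to O6, and O6 sits on C9, which also bears a methyl group and the doubly bonded O7.

Here is the whole step as drawn: `CC[S@:4](=O)c1cccc(F)c1.C[C:9](=[O:7])[O:6][OH:1]>>CC[S@:4](=O)(c1cccc(F)c1)=[O:1].C[C:9]([OH:7])=[O:6]`. The step drawn here, read from left to right, is an oxidation of a sulfoxide to a sulfone by a peracid.

Compare the two sides and you can list the changes for yourself. Two bonds form, S4-O1 and H1-O7, and two break, O1-H1 and O1-O6. On the right-hand side O6-C9 rises to a double bond and C9-O7 drops to a single bond. So S4 ends up with a second oxygen, and the acid on the right has its hydrogen on O7, where the peracid had it on O1.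

Now you want numbers, and they need two conventions. What follows is electronic energy at B3LYP-D3(BJ)/def2-SVP in the gas phase wherever nothing else is named, with each barrier counted from the complex of the two partners. In the same way, the bond orders are of Wiberg's kind, in the IAO basis.

Watch O1, the atom shared by three of the four bonds that form or break. At 4% of the stretch of the path in which the bonds change the electronic energy at B3LYP-D3(BJ)/def2-SVP in the gas phase is 8.0 kcal/mol above the complex of the two partners, with S4-O1 at 2.41 Å (bond order 0.08), H1-O7 at 1.73 Å (0.10), O1-H1 at 1.00 Å (0.74), O1-O6 at 1.47 Å (0.89).

Where does the transition state lie for this transfer of O1? The transition state comes at 41% of the stretch of the path in which the bonds change. How high is the barrier for moving O1 from O6 to S4? The climb comes out as a barrier in electronic energy above the complex of the two partners at B3LYP-D3(BJ)/def2-SVP in the gas phase that comes to 14.8 kcal/mol. Next to it stands a barrier in electronic energy above the complex of the two partners at ωB97M-V/def2-TZVP//B3LYP-D3(BJ)/def2-SVP in the gas phase that comes to 23.0 kcal/mol.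

How far have O1-O6, S4-O1 and the two bonds to H1 come at the transition state? Judged by how far the bond changes have come at the transition state, 25% on average (under 40% early, over 60% late), the transition state is early; the per cent of the stretch says where it lies on the way, which is another measure. Which has come further there, S4-O1 or O1-O6? At the transition state, S4-O1 is less advanced than O1-O6.

Do S4-O1, O1-O6 and the bonds to H1 change together or one after the other? Along the path S4-O1 lags behind O1-O6, and along the path H1-O7 lags behind S4-O1. H1 has two bonds of its own to watch. Along the path H1-O7 and O1-H1 change together.

Now return to O1 and read its distances to S4 and O6 again. At 49% of the stretch of the path in which the bonds change the electronic energy at B3LYP-D3(BJ)/def2-SVP in the gas phase is 14.4 kcal/mol above the complex of the two partners, with S4-O1 at 2.02 Å (bond order 0.42), H1-O7 at 1.63 Å (0.16), O1-H1 at 1.02 Å (0.70), O1-O6 at 1.88 Å (0.42). The point at 49% of that stretch is not the path's end: its energy stands 76.3 kcal/mol above the minimum at the product end of the path. The calculation gives a reaction energy in electronic energy between the minima at the two ends of the path at B3LYP-D3(BJ)/def2-SVP in the gas phase that comes to -61.9 kcal/mol. A basis as small as def2-SVP describes oxidised sulfur poorly. With the geometries unchanged, a better level, ωB97M-V/def2-TZVP, gives this step a reaction energy of -76.9 kcal/mol.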